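Bonds to make and break in `CC(=O)[C:9]1([S@@:2](C)=[O:4])CC[CH2:5]1>>CC(=O)[C:9]1=[CH:5]CC1.C[S:2][OH:4]`: H5-O4 forms, H5-C5 breaks, C9-S2 breaks. As drawn, from left to right, this step is a sulfoxide syn elimination. The reactant is a cyclobutane, a four-membered carbon ring. One ring carbon, C9, is quaternary: it carries an acetyl group and a sulfinyl group, and its other two bonds run into the ring. The sulfinyl group is joined through its sulfur, S2, which holds a methyl group and a doubly bonded oxygen, O4, and is a stereocentre as drawn. Right next to C9 in the ring stands C5, a methylene carbon, and H5 is one of its two hydrogens. Two molecules come out. One is the cyclobutene `CC(=O)[C:9]1=[CH:5]CC1`, where C5-C9 rises to a double bond; C9 now bears the acetyl group and no sulfur, and C5 bears one hydrogen. The other is `C[S:2][OH:4]`, methanesulfenic acid, in which S2 holds the methyl group and a single bond to O4, and O4 bears the former H5. Geometries from B3LYP-D3(BJ)/def2-SVP; on them electronic energies in the gas phase, barriers from the reactant at its lowest located minimum. 23.2 kcal/mol at B3LYP-D3(BJ)/def2-SVP, 29.8 kcal/mol at B3LYP-D3(BJ)/def2-TZVP: this step's barrier moves by +6.6 kcal/mol between the two. In its class the 121 steps computed alike have a median move of +6.1 kcal/mol; eight of ten of those steps lie between +5.0 kcal/mol and +7.2 kcal/mol: this step lies inside that span. The class's median added to the barrier at B3LYP-D3(BJ)/def2-SVP estimates the barrier at B3LYP-D3(BJ)/def2-TZVP for a next step computed alike, 1.1 kcal/mol being the allowance: among the steps counted the allowance covered eight of ten or more. Left as they are, this step's two barriers are 6.6 kcal/mol apart; the sum comes to 29.3 kcal/mol with the median, 0.5 kcal/mol away: within the allowance. This step is not among the 121 steps counted. This step's barrier is better taken from ωB97M-V/def2-TZVP, which on the same geometries gives 37.4 kcal/mol.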